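`C/[N:6]=[N+:8](\C)[N-:5]C(=O)C(F)(F)F.C/[CH:4]=[CH:1]/C>>C[N:6]1[N:8](C)[N:5](C(=O)C(F)(F)F)[C@H:1](C)[C@H:4]1C`

`C/[N:6]=[N+:8](\C)[N-:5]C(=O)C(F)(F)F.C/[CH:1]=[CH:4]/[N+](=O)[O-]>>C[N:6]1[N:8](C)[N:5](C(=O)C(F)(F)F)[C@@H:1](C)[C@@H:4]1[N+](=O)[O-]`

The pair shown is made of two reactions of a single class: from left to right as drawn, a 1,3-dipolar cycloaddition of an azimine to an alkene each time.

Both reactions start from the same azimine, `C/[N:6]=[N+:8](\C)[N-:5]C(=O)C(F)(F)F`: a chain of three nitrogens, N6, N8 and N5, with a methyl group on N6, a methyl group on N8 and a trifluoroacetyl group on N5. As drawn, N8 carries a formal plus charge, N5 a formal minus charge, and N6-N8 is a double bond.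

The alkene partner is what differs. In the methyl member it is `C/[CH:4]=[CH:1]/C`, with a methyl group on each of C1 and C4. In the nitro member it is `C/[CH:1]=[CH:4]/[N+](=O)[O-]`, with a methyl group on C1 and a nitro group on C4.

The right-hand side of each reaction is one molecule, `C[C@@H:4]1[C@@H:1](C)[N:5](C(=O)C(F)(F)F)[N:8](C)[N:6]1C` for the methyl member and `C[C@H:1]1[C@H:4]([N+](=O)[O-])[N:6](C)[N:8](C)[N:5]1C(=O)C(F)(F)F` for the nitro member. Each contains a ring of five atoms: N6, N8, N5, C1 and C4. In both reactions, N6-C4 forms and N5-C1 forms. N6-N8 drops to a single bond, and C4-C1 drops to a single bond. The formal charges on N8 and N5 are gone.

The changed group is the one on C4: methyl in the methyl member, nitro in the nitro member. It stands directly on an atom whose bonds change. On the left-hand side, C4 is an alkene carbon. On the right-hand side, C4 is a ring carbon bonded to N6 through the new bond.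

A difference of 1.0 kcal/mol or less is too close to call; above that, the lower reaction energy is the more negative or less positive one; for both members the reaction energy is taken between the separate, relaxed molecules of the two sides, right-hand side less left-hand side; the four reaction energies are electronic energies, computed at B3LYP-D3(BJ)/def2-SVP; the four numbers rest on the structures optimised in the gas phase.

In the gas phase, -44.2 kcal/mol is computed as the reaction energy of the methyl member, -45.6 kcal/mol as that of the nitro member; the nitro member's reaction energy is the lower of the two, by 1.4 kcal/mol.

The reaction energies in a conductor-like polarizable continuum model of toluene are -40.7 kcal/mol (the methyl member) and -40.6 kcal/mol (the nitro member); the two differ by 0.1 kcal/mol: too close to call.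

On paper, the nitro member's reaction forwards and the methyl member's backwards add up to an exchange, whose energy is the nitro member's reaction energy less the methyl member's.

As the medium changes, the methyl member's reaction energy shifts by +3.5 kcal/mol, the nitro member's by +5.0 kcal/mol; the difference was -1.4 kcal/mol and becomes +0.1 kcal/mol: a change of 1.5 kcal/mol.

The count for this class covers 289 pairs built from 214 reactions: one reaction energy shifts by 3.3 kcal/mol and a pair's difference by 0.5 kcal/mol (median sizes); in eight pairs out of ten the difference changes by 0.9 kcal/mol at most; for the 224 pairs that can be ranked in the gas phase, the ranking in the conductor-like model of toluene is the same in 207, reversed in none and too close to call in 17; this pair was itself counted.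

Looking ahead to the next pair of this class, estimate the difference in the conductor-like model of toluene by the one in the gas phase; eight times out of ten the two lie within 0.9 kcal/mol; the lower member stays the lower in 207 of 224 pairs that can be ranked; the 0.5 kcal/mol of a difference compares with 3.3 kcal/mol for a reaction energy on its own: at least double; agreement between the two settings is counted; the accuracy of the continuum model is a separate matter.

Carried over unchanged, this pair's difference would be off by 1.5 kcal/mol, outside the 0.9 kcal/mol allowed; the ranking that can be given in the gas phase, with the nitro member lower, is too close to call in the conductor-like model of toluene.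

How often such an estimate holds was counted on some computed cases of the class; for further cases it may hold less often.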